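Let us begin with the drawings, and I want you to read them group by group. Here is the sulfine: `C[C:7](C)=[S+:3][O-:4]`. You see C7 carrying two methyl groups and joined by a double bond to S3. S3 bears a positive formal charge, and O4, bonded to S3, bears a negative one. Now the alkyne: `C[C:6]#[C:1]c1cccc([N+](=O)[O-])c1`. Its two carbons carry different groups: C6 has a methyl group, and C1 has a phenyl ring with a nitro group meta to the alkyne. On the right-hand side of the step you find `C[C:7]1(C)[S:3][O:4][C:6](C)=[C:1]1c1cccc([N+](=O)[O-])c1`. The step drawn here, read from left to right, is a 1,3-dipolar cycloaddition of a sulfine (a thiocarbonyl oxide) to an alkyne.

Now compare the two sides atom by atom. Two bonds form: C7-C1 and O4-C6. They close a ring, and in the drawn product that ring has five atoms: C7, S3, O4, C6 and C1. C7-S3 drops to a single bond. C1-C6 is drawn as a triple bond on the left and as a double bond on the right. S3-O4 is drawn single on both sides, and the formal charges on S3 and O4 are gone on the right. C7 keeps its two methyl groups, C6 keeps its methyl group and C1 keeps its nitrophenyl ring, so both groups of the alkyne end up on the double bond of the new ring.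

That is what the drawings give you, and from here on you need the calculation. Keep two conventions in mind for what comes. The level is B3LYP-D3(BJ)/def2-SVP in the gas phase and the energies are given in electronic energy, unless something else is named; a barrier is counted from the complex of the two partners. Also, bond orders are Wiberg bond orders in the IAO basis.

Where does the transition state lie? The transition state comes at 37% of the stretch of the path in which the bonds change. Judged by how far the bond changes have come, the transition state is early. What do C7-C1 and O4-C6 look like at that place? 37% into the stretch of the path in which the bonds change, the electronic energy at B3LYP-D3(BJ)/def2-SVP in the gas phase stands at 23.9 kcal/mol above the complex of the two partners; C7-C1 is 2.40 Å long (bond order 0.27), O4-C6 is 1.96 Å long (0.38). How high is the barrier, then? The calculation gives a barrier in electronic energy above the complex of the two partners at B3LYP-D3(BJ)/def2-SVP in the gas phase that comes to 23.9 kcal/mol. Beside it stands a barrier in electronic energy above the complex of the two partners at ωB97M-V/def2-TZVP//B3LYP-D3(BJ)/def2-SVP in the gas phase that comes to 30.1 kcal/mol. The path runs in one stage.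

How do C7-C1 and O4-C6 stand at the limit of the stretch? 100% into the stretch of the path in which the bonds change, the electronic energy at B3LYP-D3(BJ)/def2-SVP in the gas phase stands at 26.4 kcal/mol below the complex of the two partners; C7-C1 is 1.62 Å long (bond order 0.92), O4-C6 is 1.39 Å long (1.02). Note that at 100% of that stretch the path is not yet at its end: the energy there lies 18.0 kcal/mol above the minimum at the product end of the path. The step comes with a -44.4 kcal/mol reaction energy in electronic energy between the minima at the two ends of the path at B3LYP-D3(BJ)/def2-SVP in the gas phase. Oxidised sulfur needs a larger basis than def2-SVP. B3LYP-D3(BJ)/def2-SVP puts this step's reaction energy too low: on the same geometries ωB97M-V/def2-TZVP gives -39.2 kcal/mol.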